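Question: for the reaction drawn here, how high is the barrier in two kinds of calculation on one set of geometries, and what is to be allowed for on a next step of its class? Read from the drawing `c1ccc([N-:4][N+:9]#[CH:7])cc1.CN(C)C(=O)[C:2]#[CH:1]>>CN(C)C(=O)[c:2]1[cH:7][n:9][n:4](-c2ccccc2)[cH:1]1`, a phenyl group sits on N4 and a hydrogen on C7 of `C#[N+][N-]c1ccccc1`, and in `[CH:1]#[C:2]C(=O)N(C)C` a dimethylamide group, joined through its carbonyl carbon, sits on C2 and a hydrogen on C1. The step drawn here, read from left to right, is a 1,3-dipolar cycloaddition of a nitrile imine to an alkyne.

The nitrile imine is an open chain of C7, N9 and N4, with C7 joined to N9 by a triple bond and N9 joined to N4 by a single bond. N9 carries the formal positive charge and N4 the formal negative charge. The other molecule is a terminal alkyne, whose carbons C2 and C1 share a triple bond. Two bonds form in the step, and each joins an end of the chain to a carbon of the alkyne. C7, the carbon end of the chain, bonds to C2, the alkyne carbon with the amide: C7-C2 forms. N4, the nitrogen end with the phenyl group, bonds to C1, the alkyne carbon with the hydrogen: N4-C1 forms. The product has a new five-membered pyrazole ring, closed by C7-C2 and N4-C1, in which N9 bears no substituent and neither N9 nor N4 carries a formal charge. The triple bonds C7-N9 and C2-C1 of the two reactants are drawn as ring bonds of that pyrazole.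

Electronic energies in the gas phase, barriers from the separated molecules; both levels on geometries from B3LYP-D3(BJ)/def2-SVP. 9.3 kcal/mol at B3LYP/def2-SVP, 2.6 kcal/mol at B3LYP-D3(BJ)/def2-SVP: this step's barrier moves by -6.7 kcal/mol between the two. Of its class 112 steps are computed alike: for them that move has a median of -6.0 kcal/mol, and eight of ten lie between -7.6 kcal/mol and -4.8 kcal/mol: this step lies inside that span. What carries over to a next step computed alike is the barrier at B3LYP/def2-SVP plus the class's median, with an allowance of 1.6 kcal/mol, as an estimate of the barrier at B3LYP-D3(BJ)/def2-SVP: the sum lay that near in eight of ten or more of the steps counted. With nothing added this step's barriers at B3LYP/def2-SVP and at B3LYP-D3(BJ)/def2-SVP lie 6.7 kcal/mol apart; once the median is added the distance is 0.7 kcal/mol (the sum: 3.3 kcal/mol): within the allowance. None of the 112 steps counted is this step.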